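`CC(=O)[N-:3]/[N+:6](C)=[N:5]/C.C1CC1[CH:2]=[CH2:7]>>CC(=O)[N:3]1[N:6](C)[N:5](C)[C@@H:2](C2CC2)[CH2:7]1`

`CC(=O)[N-:3]/[N+:6](C)=[N:5]/C.COC[CH:2]=[CH2:7]>>COC[C@H:2]1[N:5](C)[N:6](C)[N:3](C(C)=O)[CH2:7]1`

The two reactions shown share their class: either one, taken from left to right as drawn, is a 1,3-dipolar cycloaddition of an azimine to an alkene.

The single change between the two structures is the group on C2: the cyclopropyl member has a cyclopropyl group there, the methoxymethyl member a methoxymethyl group. The left-hand side of each reaction holds two separate molecules. One is an open chain of three nitrogens, with N6 between N3 and N5: N3 bears an acetyl group and the formal negative charge, N6 bears a methyl group and the formal positive charge, and N5 bears a methyl group. The other is an alkene with its double bond between C2 and C7, and C7 is a bare methylene end. The right-hand side of each reaction is one neutral molecule, a five-membered ring of three nitrogens and two carbons. Two bonds stand on the right-hand side that the left-hand side lacks: N5-C2 forms, and N3-C7 forms. N5-N6 drops to a single bond, and C2-C7 drops to a single bond. The formal charges on N3 and N6 are gone. On both sides, in both members, the changed group sits directly on C2, an atom whose bonds change. In the methoxymethyl member, the group's oxygen stands one carbon further off from C2.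

Either member's reaction energy is a difference between the separate, relaxed molecules of the two sides: right-hand side less left-hand side; only the medium changes; the reaction energies stay electronic and at B3LYP-D3(BJ)/def2-SVP; reactants and products keep their gas-phase structures, and the solvent model is applied to these in a single-point calculation; reaction energies are ranked with their signs, the more negative being the lower, and not ranked at 1.0 kcal/mol or less apart.

For the reaction energy in the gas phase the calculation returns -46.8 kcal/mol for the cyclopropyl member and -47.5 kcal/mol for the methoxymethyl member, 0.7 kcal/mol from each other: no lower member is named.

The reaction energies in a conductor-like polarizable continuum model of acetonitrile are -41.2 kcal/mol (the cyclopropyl member) and -42.7 kcal/mol (the methoxymethyl member); the methoxymethyl member's reaction energy is the lower of the two, by 1.5 kcal/mol.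

Run the methoxymethyl member's reaction forwards and the cyclopropyl member's backwards, on paper: the energy of that exchange is the methoxymethyl member's reaction energy less the cyclopropyl member's.

Putting the conductor-like model of acetonitrile in place of the gas phase shifts the cyclopropyl member's reaction energy by +5.6 kcal/mol and the methoxymethyl member's by +4.8 kcal/mol; with its sign, the difference is -0.7 kcal/mol before and -1.5 kcal/mol after the change, 0.8 kcal/mol apart.

In this class, where 289 pairs of 214 reactions are counted, one reaction energy shifts by 6.1 kcal/mol and a pair's difference by 1.0 kcal/mol (median sizes); in eight pairs out of ten the difference changes by 1.7 kcal/mol at most; a lower member is named in the gas phase in 224 pairs; in the conductor-like model of acetonitrile that member stays lower in 193, gives way in 1, and the call is too close in 30; this pair is one of the pairs counted for the class.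

For one more pair from the class, take the difference in the conductor-like model of acetonitrile to be its value in the gas phase: within 1.7 kcal/mol of that value eight times out of ten; the lower member stays the lower in 193 of 224 pairs that can be ranked; a difference changes by 1.0 kcal/mol in the median, a reaction energy on its own shifts by 6.1 kcal/mol: at least twice as much; agreement between the two settings is counted; the accuracy of the continuum model is a separate matter.

Held against that rule, this pair's difference changes by 0.8 kcal/mol, within the rule's 1.7 kcal/mol; and a ranking is possible in the conductor-like model of acetonitrile (the methoxymethyl member lower) but not in the gas phase.

How often such an estimate holds was counted on some computed cases of the class; for further cases it may hold less often.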